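Student: In `C[O:1][C:5](C)(C)[C@@H:2](N)[CH2:7]N>>C[O:1][C@@H:2](N)[C:5](C)(C)[CH2:7]N`, how do the methoxy group and the aminomethyl group manage to trade places, and what does that cost?

Tutor: Begin with what is drawn. The reactant is `C[O:1][C:5](C)(C)[C@@H:2](N)[CH2:7]N` and the product is `C[O:1][C@@H:2](N)[C:5](C)(C)[CH2:7]N`. C5 carries two methyl groups and the methoxy oxygen O1. Its neighbour C2 carries an amino group, a hydrogen and the methylene carbon C7, which bears an amino group of its own. C2 and C5 are joined to each other on both sides of the arrow. Four bonds are involved. C5-O1 breaks and C2-O1 forms, which takes the oxygen across. C2-C7 breaks and C5-C7 forms, which takes the methylene carbon the opposite way. The reacting atoms O1, C5, C2 and C7 make up a ring of four atoms at the transition state.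

A forecaster who saw only the structures thought about it as follows. The forecaster reasoned that both groups would have to bridge the two central carbons. It reasoned that oxygen, having lone pairs, should bridge with ease, while an alkyl carbon should be a poor bridging group. The forecaster expected the amino group on C2 and the methyl groups on C5 to help with partial positive charge, but it thought that moving the alkyl carbon would set the cost. The oxygen was expected to swing into its bridging position ahead of the alkyl shift, so the path should run in two stages through a single transition state. The forecaster pictured the saddle as the alkyl transfer, with C2-C7 expected to change before C5-C7. The saddle geometry should lie about midway in the exchange.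

Now to the calculation, after two conventions. On energies, what follows is electronic energy at B3LYP-D3(BJ)/def2-SVP in the gas phase wherever nothing else is named, with each barrier counted from the minimum at the reactant end of the path. On bonding, by bond order is meant the Wiberg bond order in the IAO basis.

Look at the four reacting atoms at the start of the stretch, and at which pairs are bonded: 1% into the stretch of the path in which the bonds change, the electronic energy at B3LYP-D3(BJ)/def2-SVP in the gas phase stands at 29.4 kcal/mol above the minimum at the reactant end of the path; C5-C7 is 2.55 Å long (bond order 0.01), C2-O1 is 2.57 Å long (0.01), C2-C7 is 1.68 Å long (0.90), C5-O1 is 1.69 Å long (0.81).

Next, ask where the top of the path lies: the transition state comes at 44% of the stretch of the path in which the bonds change. For its position, the blind forecast that the transition state would be central holds: judged by how far the bond changes have come, the transition state is central.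

The height of that top comes out as a 79.5 kcal/mol barrier in electronic energy above the minimum at the reactant end of the path at B3LYP-D3(BJ)/def2-SVP in the gas phase. Single-point energies on the same geometries give an 88.0 kcal/mol barrier in electronic energy above the minimum at the reactant end of the path at ωB97M-V/def2-TZVP//B3LYP-D3(BJ)/def2-SVP in the gas phase. Regarding the height, the blind forecast of 60.0 kcal/mol for the barrier in electronic energy above the minimum at the reactant end of the path at B3LYP-D3(BJ)/def2-SVP in the gas phase was 19.5 kcal/mol too low.

Step just past the top and look at all four contacts again, the two old and the two new: 51% into the stretch of the path in which the bonds change, the electronic energy at B3LYP-D3(BJ)/def2-SVP in the gas phase stands at 77.1 kcal/mol above the minimum at the reactant end of the path; C5-C7 is 2.17 Å long (bond order 0.41), C2-O1 is 2.36 Å long (0.15), C2-C7 is 2.30 Å long (0.18), C5-O1 is 2.36 Å long (0.07).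

Do the bonds change one after the other? For the oxygen's two bonds, along the path C2-O1 lags behind C5-O1. At carbon C5, along the path C5-C7 lags behind C5-O1. At carbon C2, along the path C2-O1 lags behind C2-C7. For the two bonds of C7, the blind forecast that C2-C7 would change before C5-C7 along the path has the numbers leaning in its favour: they put C2-C7 ahead, though not by enough on every measure for a firm call.

What remains is the shape of the whole path. The forecast that the path would run in two stages does not hold: the path runs in one stage.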